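A: The forecaster could see the structures, the bonds that change, the level, the medium and what was asked. It could see no number of the calculation.

B: Then start with the drawing it had.

A: Here is the step: `CC(C)(C)O[C:5]1=[C:3](C#N)[C:10](=[O:6])[C:9](=[O:4])[O:1]1>>CC(C)(C)O[C:5]([C:3](C#N)=[C:10]=[O:6])=[O:1].[C-:9]#[O+:4]`

A: The step drawn here, read from left to right, is a loss of carbon monoxide from a furan-2,3-dione to an alpha-oxoketene.

B: Walk me through the ring.

A: It has five atoms: O1, C9, C10, C3 and C5. C5 carries the tert-butoxy group and C3 carries the cyano group. C9 and C10 each carry a carbonyl oxygen, O4 on C9 and O6 on C10, and C3 and C5 share the ring double bond.

B: And what has to happen to it?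

A: O1-C9 breaks and C9-C10 breaks. C9 leaves with O4 as carbon monoxide. The four remaining ring atoms open into a chain. C3-C5 drops to a single bond, C10-C3 rises to a double bond, O1-C5 rises to a double bond and C9-O4 rises to a triple bond.

B: What did the forecaster make of the substituents?

A: The forecaster reasoned that the tert-butoxy group and the cyano group would both help the forming ketene. It expected a lower barrier than an unsubstituted ring of this type would have.

B: And the two breaking bonds?

A: The forecaster argued that C9-C10 should stretch a good deal because that would let C10 start to become a ketene carbon with help from the cyano group. It expected O1 to keep partial bonding to C9 until late, so O1-C9 should be only moderately elongated.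

B: What look did it give the saddle point?

A: The forecaster judged that bond breaking would be substantial and that the second bond would still be largely intact. It concluded that the transition state should be central. It guessed one figure for the barrier and one length for each breaking bond.

B: Now the optimised structures. Take the carbon-oxygen bond that breaks.

A: The path starts with O1-C9 at 1.43 Å at the reactant end of the path and passes through O1-C9 at 2.15 Å at the transition state. The forecast of 1.72 Å for O1-C9 turned out 0.43 Å too short.

B: The carbon-carbon bond that breaks?

A: Here the path starts with C9-C10 at 1.56 Å at the reactant end of the path and passes through C9-C10 at 2.07 Å at the transition state. The forecast of 2.05 Å for C9-C10 turned out 0.02 Å too short, which counts as a hit.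

B: How do the bonds look in terms of order?

A: Charges are IAO charges and bond orders are Wiberg bond orders in the IAO basis, at B3LYP-D3(BJ)/def2-SVP. The two breaking bonds stand at O1-C9 with a bond order of 0.19 at the transition state and C9-C10 with a bond order of 0.36.

B: And the atoms that stay in the chain?

A: In the chain the calculation has O1-C5 with a bond order of 1.57, C10-C3 with a bond order of 1.39 and C3-C5 with a bond order of 1.06. The two carbonyl groups stand at C9-O4 with a bond order of 2.43 and C10-O6 with a bond order of 1.98.

B: How far along is that?

A: O1-C9 has covered 80% of the way to its product bond order, and C9-C10 has covered 59% of the way to its product bond order. The two breaking bonds have made 69% of their change in bond order on average, and the step has a synchronicity of 0.85 at the transition state. The blind forecast that the transition state would be central does not hold: this is a late transition state.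

B: What about the sequence of events along the path?

A: Along the path O1-C9 changes before C9-C10, and the path runs in one stage.

B: Where does the charge go?

A: The ring oxygen has a charge of -0.33 e on O1 at the reactant end of the path, and then a charge of -0.45 e on O1 at the transition state. The departing carbon has a charge of 0.47 e on C9 at the reactant end of the path, and then a charge of 0.29 e on C9 at the transition state. Its neighbour in the ring has a charge of 0.30 e on C10 at the reactant end of the path, and then a charge of 0.43 e on C10 at the transition state.

B: That leaves the energies. How high is the climb?

A: What follows is free energy (harmonic, 1 atm) at PBE0-D3(BJ)/def2-TZVP on geometries from B3LYP-D3(BJ)/def2-SVP in the gas phase, with each barrier counted from the reactant at its lowest located minimum, wherever nothing else is named. The step as a whole has a reaction energy of 2.7 kcal/mol between the separate, relaxed molecules of the two sides, in free energy (harmonic, 1 atm) at PBE0-D3(BJ)/def2-TZVP//B3LYP-D3(BJ)/def2-SVP in the gas phase. The climb itself is a barrier that comes to 20.9 kcal/mol above the reactant at its lowest located minimum, in free energy (harmonic, 1 atm) at PBE0-D3(BJ)/def2-TZVP//B3LYP-D3(BJ)/def2-SVP in the gas phase. The blind forecast of 27.0 kcal/mol for the barrier in free energy (harmonic, 1 atm) above the reactant at its lowest located minimum at PBE0-D3(BJ)/def2-TZVP//B3LYP-D3(BJ)/def2-SVP in the gas phase turned out 6.1 kcal/mol too high. For steps of this kind the more reliable ωB97M-V/def2-TZVP puts the reaction energy about 11 kcal/mol lower than PBE0-D3(BJ)/def2-TZVP does, which would make it about -8 kcal/mol in free energy for this step. In free energy the step is therefore downhill, not uphill. For steps of this kind ωB97M-V/def2-TZVP puts the barrier about 5 kcal/mol lower than PBE0-D3(BJ)/def2-TZVP does.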